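Let us put the step on the board before anyone says a word about it: `CC(C)C[C:5](=[CH2:7])[CH2:1][Se@:4](C)=[O:6]>>CC(C)C[C:5]([CH2:7][O:6][Se:4]C)=[CH2:1]`.

The forecaster reasoned that the selenium-carbon bond would be long and weak, and that stretching it should cost little. The forecaster pictured a strongly nucleophilic oxygen in a polarized selenium-oxygen bond. It reasoned that the new carbon-oxygen bond would be much stronger than the selenium-carbon bond lost, so the step should be clearly downhill. The forecaster concluded that a strongly exothermic, orbital-allowed step on a soft, polarizable heteroatom should be easy. The forecaster expected an early transition state with reactant-like character. There the carbon-oxygen contact should still be long. The selenium-carbon bond should be stretched appreciably beyond a normal single bond, but it should be nowhere near broken.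

Now we read the drawing slowly, atom by atom.

As drawn, from left to right, this step is a [2,3]-sigmatropic rearrangement of an allylic sulfoxide or selenoxide (the Mislow-Evans type).

On the left, Se4 carries a methyl group, the oxygen O6 and the methylene carbon C1. C1 is joined to C5, which also bears the isobutyl group, and C5 is joined by a double bond to the methylene end C7. On the right, O6 is bonded to C7, Se4 keeps its methyl group and O6, and the double bond now runs from C5 to C1. So the drawing gives us two bonds to watch: C7-O6 forms and C1-Se4 breaks. Around them, C5-C1 rises to a double bond, C7-C5 drops to a single bond, and Se4-O6 drops to a single bond. Count the atoms that take part and we come to C1, Se4, O6, C7 and C5, and these five form the ring of the transition state.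

Three questions go on the board: how high, how long, and how far along.

Energies are given in electronic energy at ωB97M-V/def2-TZVP//B3LYP-D3(BJ)/def2-SVP in the gas phase, unless something else is named, and a barrier is counted from the minimum at the reactant end of the path. We take the overall energy of the step to start with, and write down a -16.1 kcal/mol reaction energy in electronic energy between the minima at the two ends of the path at ωB97M-V/def2-TZVP//B3LYP-D3(BJ)/def2-SVP in the gas phase. How high is the pass between the two sides? Keeping the structures of the saddle point and of the minima on both sides as B3LYP-D3(BJ)/def2-SVP gave them, the barrier in electronic energy above the minimum at the reactant end of the path in the gas phase is 9.4 kcal/mol at B3LYP-D3(BJ)/def2-SVP, 9.3 kcal/mol at B3LYP-D3(BJ)/6-31G(d), 14.8 kcal/mol at PBE0-D3(BJ)/def2-TZVP, 18.8 kcal/mol at ωB97X-D/def2-TZVP and 17.8 kcal/mol at ωB97M-V/def2-TZVP. The blind forecast of 13.0 kcal/mol for the barrier in electronic energy above the minimum at the reactant end of the path at ωB97M-V/def2-TZVP//B3LYP-D3(BJ)/def2-SVP in the gas phase came out 4.8 kcal/mol too low.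

Next we leave the energies and look at the geometry, taking the forming bond to begin with. The new bond ends as C7-O6 measuring 1.43 Å at the product end of the path, and the saddle point has C7-O6 measuring 2.14 Å at the transition state. The forecast of 2.20 Å for C7-O6 came out 0.06 Å too long, which counts as a hit.

Now the bond that breaks. The path opens with C1-Se4 measuring 2.03 Å at the reactant end of the path, and the saddle point has C1-Se4 measuring 2.51 Å at the transition state. The forecast of 2.35 Å for C1-Se4 came out 0.16 Å too short.

Then we turn to the charges and the bonds themselves. By bond order is meant the Wiberg bond order in the IAO basis, by charge the IAO charge, at B3LYP-D3(BJ)/def2-SVP. On the selenium we note Se4 with a charge of 1.08 e at the reactant end of the path, then Se4 with a charge of 0.75 e at the transition state. For the oxygen we note O6 with a charge of -0.86 e at the reactant end of the path, then O6 with a charge of -0.72 e at the transition state. The carbon that takes the oxygen has C7 with a charge of -0.30 e at the reactant end of the path, then C7 with a charge of -0.18 e at the transition state. The carbon that lets go of selenium has C1 with a charge of -0.40 e at the reactant end of the path, then C1 with a charge of -0.30 e at the transition state.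

How far along are the bonds? The two drawn changes stand at C7-O6 with a bond order of 0.32 and C1-Se4 with a bond order of 0.41. The three other bonds of the ring stand at C5-C1 with a bond order of 1.39, C7-C5 with a bond order of 1.49 and Se4-O6 with a bond order of 1.18. C7-O6 stands at 31% of its change in bond order, and C1-Se4 stands at 49% of its change in bond order. The two forming and breaking bonds have made 40% of their change in bond order on average. That leaves the look of the transition state: the blind forecast that the transition state would be early holds: the transition state is early.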